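`CC(C)O/[CH:9]=[CH:4]\[CH2:2][O:3][C:8]#[N:7]>>CC(C)O[C@@H:9]([CH:4]=[CH2:2])[N:7]=[C:8]=[O:3]`

`N#CC/[CH:9]=[CH:4]\[CH2:2][O:3][C:8]#[N:7]>>N#CC[C@@H:9]([CH:4]=[CH2:2])[N:7]=[C:8]=[O:3]`

Taken from left to right as drawn, the one reaction is a [3,3]-sigmatropic rearrangement of an allylic cyanate or thiocyanate to an isocyanate or isothiocyanate and so is the other.

The single change between the two structures is the group on C9: an isopropoxy group in the isopropoxy member, a cyanomethyl group in the cyanomethyl member. On the left-hand side, each member is an open-chain allylic cyanate: C9 and C4 share a double bond, C4 is joined to the methylene carbon C2, and C2 carries O3, which bears the cyano group of C8 and N7. On the right-hand side, each member is an allylic isocyanate: C9 carries a terminal vinyl group made up of C4 and C2, and it carries the isocyanate group through N7. In both members N7-C9 forms and O3-C2 breaks. C2-C4 rises to a double bond and C4-C9 drops to a single bond. C8-O3 rises to a double bond, and N7-C8 is drawn triple on the left-hand side and double on the right-hand side. The varied group stands on C9 on both sides, directly on an atom whose bonds change. In the isopropoxy member its oxygen is the atom bonded to C9; in the cyanomethyl member its methylene carbon is, and that carbon bears the nitrile.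

Two reaction energies within 1.0 kcal/mol of each other are too close to call; otherwise the more negative one is named as the lower; right-hand side less left-hand side, taken between the reactant and the product, each at its lowest located minimum: that is either member's reaction energy; the structures of reactants and products were optimised once, in the gas phase, and both media use them; the four reaction energies are electronic energies, computed at B3LYP-D3(BJ)/def2-SVP.

For the reaction energy in the gas phase the calculation returns -25.0 kcal/mol for the isopropoxy member and -31.3 kcal/mol for the cyanomethyl member: the cyanomethyl member is lower in reaction energy by 6.3 kcal/mol.

In a conductor-like polarizable continuum model of acetonitrile the isopropoxy member shows a reaction energy of -21.7 kcal/mol, the cyanomethyl member one of -29.6 kcal/mol: the cyanomethyl member is lower in reaction energy by 7.9 kcal/mol.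

Run the cyanomethyl member's reaction forwards and the isopropoxy member's backwards, on paper: the energy of that exchange is the cyanomethyl member's reaction energy less the isopropoxy member's.

Putting the conductor-like model of acetonitrile in place of the gas phase shifts the isopropoxy member's reaction energy by +3.3 kcal/mol and the cyanomethyl member's by +1.7 kcal/mol: the difference goes from -6.3 kcal/mol to -7.9 kcal/mol, a change of 1.6 kcal/mol.

For this class the count runs over 205 pairs, which draw on 147 reactions: this change of medium shifts a reaction energy by 2.8 kcal/mol and the difference within a pair by 0.5 kcal/mol, median sizes; in eight pairs out of ten the difference changes by at most 1.0 kcal/mol; for the 151 pairs that can be ranked in the gas phase, the ranking in the conductor-like model of acetonitrile is the same in 136, reversed in none and too close to call in 15; that count includes this pair.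

If a further pair from the class is to be judged, the difference in the conductor-like model of acetonitrile can be put equal to the one in the gas phase, a rule that is off by 1.0 kcal/mol or less eight times out of ten; the ranking is kept in 136 of 151 ranked pairs; one reaction energy alone shifts by 2.8 kcal/mol in the median, at least double the 0.5 kcal/mol of a difference; the 1.0 kcal/mol reflects how the differences scatter, not how accurate the continuum model is.

In this pair the difference changes by 1.6 kcal/mol, outside the rule's 1.0 kcal/mol; in the gas phase as in the conductor-like model of acetonitrile, the lower reaction energy belongs to the cyanomethyl member.

How often such an estimate holds was counted on some computed cases of the class; for further cases it may hold less often.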